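Which of the two orientations in which `N#Cc1ccc([C:3]#[N+:6][S-:8])cc1` can add to `C[C:7]#[C:2]Br` has the lower barrier, and how do the two transition states differ?

Start with the structures as drawn. In the dipole, C3 is triple-bonded to N6, which carries the positive formal charge, and N6 is bonded to S8, which carries the negative one. C3 also bears a para-cyanophenyl ring. In the alkyne, C7 bears the methyl group, C2 bears the bromine, and a triple bond joins the two carbons.

Each product holds a five-membered ring with sulfur bonded to nitrogen: `C[c:7]1[s:8][n:6][c:3](-c2ccc(C#N)cc2)[c:2]1Br` and `C[c:7]1[c:3](-c2ccc(C#N)cc2)[n:6][s:8][c:2]1Br`. On the bromo-bearing carbon at carbon path, C3-C2 and S8-C7 form. On the bromo-bearing carbon at sulfur path, C3-C7 and S8-C2 form. C3-N6 and C2-C7 are drawn as triple bonds in the reactants and are ring bonds in the products. The two paths differ only in which alkyne carbon meets S8 and which meets C3.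

The forecaster reasoned that S8 would be the soft, nucleophilic end of the dipole. The forecaster expected the para-cyano aryl group to make C3 the more electrophilic end. The forecaster thought that bromine would withdraw electrons and leave C2 as the electrophilic site of the triple bond. It thought that C7 would be comparatively electron-rich. It reasoned that pairing S8 with C2 and C3 with C7 would match both new bonds at once. The forecaster expected that the bromo-bearing carbon at sulfur path would have the lower barrier. The forecaster guessed a size for the gap as well.

Barriers are counted from the separated molecules; unless something else is named they are given in electronic energy, in the gas phase, at ωB97M-V/def2-TZVP//B3LYP-D3(BJ)/def2-SVP. The blind forecast that the bromo-bearing carbon at sulfur path would have the lower barrier does not hold: the barrier in electronic energy above the separated molecules at ωB97M-V/def2-TZVP//B3LYP-D3(BJ)/def2-SVP in the gas phase on the bromo-bearing carbon at carbon path, 12.1 kcal/mol, is lower than that on the bromo-bearing carbon at sulfur path, 14.3 kcal/mol. As for the size of the separation, the blind forecast of 2.0 kcal/mol for the gap by which the bromo-bearing carbon at sulfur path would lie below the other, both barriers taken in electronic energy above the separated molecules at ωB97M-V/def2-TZVP//B3LYP-D3(BJ)/def2-SVP in the gas phase, came out 4.2 kcal/mol too large.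

In the calculation, the bromo-bearing carbon at carbon path is favoured over the bromo-bearing carbon at sulfur path, of the paths computed, and the barrier in electronic energy above the separated molecules at ωB97M-V/def2-TZVP//B3LYP-D3(BJ)/def2-SVP in the gas phase of the bromo-bearing carbon at carbon path lies 2.2 kcal/mol below that of the bromo-bearing carbon at sulfur path. Beside this, the barrier in electronic energy above the separated molecules at B3LYP-D3(BJ)/def2-SVP in the gas phase on the bromo-bearing carbon at carbon path, 9.0 kcal/mol, is lower than that on the bromo-bearing carbon at sulfur path, 11.1 kcal/mol. What of the products? The reaction energy in electronic energy between the separate, relaxed molecules of the two sides at ωB97M-V/def2-TZVP//B3LYP-D3(BJ)/def2-SVP in the gas phase on the bromo-bearing carbon at sulfur path, -89.4 kcal/mol, is higher than that on the bromo-bearing carbon at carbon path, -91.2 kcal/mol.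

Now the transition states themselves. The charges are IAO charges and the bond orders are of Wiberg's kind, in the IAO basis, at B3LYP-D3(BJ)/def2-SVP. The transition state is early in both paths, and the two paths are about the same in the mean share of their change in bond order that the two forming bonds have made and the charge on C3, all at the transition state. Bond by bond, at the transition state of the bromo-bearing carbon at carbon path, S8-C7 and C3-C2 are about equally far along, and at the transition state of the bromo-bearing carbon at sulfur path, S8-C2 and C3-C7 are about equally far along. The two paths can also be set side by side on one number for the balance between the forming bonds: the synchronicity at the transition state of the bromo-bearing carbon at sulfur path, 0.88, is smaller than that at the transition state of the bromo-bearing carbon at carbon path, 0.95.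

The alkyne carbons carry charges of their own, and the calculation has C2 with a charge of -0.25 e at the transition state of the bromo-bearing carbon at carbon path and C7 with a charge of -0.01 e. The other path has C7 with a charge of -0.08 e at the transition state of the bromo-bearing carbon at sulfur path and C2 with a charge of -0.20 e. By these charges, the forecaster's expectation that C7 would be comparatively electron-rich does not hold at either transition state. At the sulfur end of the dipole, the charge on S8 at the transition state of the bromo-bearing carbon at sulfur path, 0.09 e, is more positive than that at the transition state of the bromo-bearing carbon at carbon path, 0.05 e.

Does the charge on S8 go along with the barrier in this pair?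

In this pair the lower barrier in electronic energy above the separated molecules at ωB97M-V/def2-TZVP//B3LYP-D3(BJ)/def2-SVP in the gas phase goes with the less positive charge on S8 at the transition state.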